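`C1(c2cccc(NC(=O)C)c2)CCN(CC1)CC[CH2:8][n:9]1[c:2](-[c:4]2[cH:7]ccc[c:3]2C(F)([F:1])F)[n:6]c2ccccc12`

We begin with a benzene ring fused to a five-membered ring that holds N6 and N9 on either side of C2. C2-C4 joins this unit to a benzene ring carrying C3 and C7, while a chain of three carbons runs from N9 to the nitrogen of a saturated six-membered ring, whose far carbon holds a benzene ring with an acetylamino group.

`C1(c2cccc(NC(=O)C)c2)CCN(CC1)CC[CH2:8][n:9]1[c:2](-[c:4]2[cH:7]ccc[c:3]2C(F)([F:1])F)[n:6]c2ccccc12`

The origin of the energies and coordinates is OrbMol v2, a neural network potential. We turn the ring about C2-C4 on the board. The motion is a biaryl-type turn through the plane. Next to the axis, N9 bears a methylene carbon, N6 is bare, C3 bears a trifluoromethyl group and C7 bears a hydrogen. Going through the plane brings N9 past C7 and N6 past C3. A second flat form, N9 beside C3, was left out.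

The forecaster found the two edges of the ring on C2 very unequal, with the bulky trifluoromethyl group against only H7, and the chain on N9 against the bare N6. The stated flat form looked the easier one, since it kept the two bulky groups apart. Even so, the forecaster saw strain on both edges at once, with F1 and its neighbours pressed against the lone pair of N6 and H7 running into the first chain carbon and H8. The outward splay at the five-membered ring, some stretching and bending, and rotation of the trifluoromethyl group seemed likely to relieve part of this, pointing to a moderate barrier. The forecaster added a lesser share for the chain against H7 to a heavier share for the trifluoromethyl group against N6. At the start, the ring was pictured as strongly twisted yet short of perpendicular, as some residual conjugation remained.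

Now we open the calculation and take the geometry first. At the outset the angle between the two ring planes is about 65°, at the top 1°, at the finish about 85°. The guess of 68° for the twist at the start was about 3° too wide. The potential approximates ωB97M-V in def2-TZVPD. At the top, where N9 meets C7, H8···H7 is down to 1.77 Å, and where N6 passes C3, the nearest approach is N6···F1 at 2.67 Å. C2-C4 runs from 1.48 Å at the outset to 1.49 Å at the top and to 1.48 Å at the finish, and at the outset the angle N6-C2-C4 is 125°, at the top 121°, at the finish 125°.

Counting starts at the starting minimum, with gas-phase electronic energy, unless noted. We find a climb of 10.8 kcal/mol in electronic energy to the saddle point, and alongside it we write a free energy barrier of 12.2 kcal/mol at 298 K (low modes treated after Grimme). The path began from a single starting conformer. For the barrier in electronic energy the guess came to 12.0 kcal/mol, 1.2 kcal/mol too high. The end lies at 0.4 kcal/mol in electronic energy against the start, which counts as level, and in free energy at 298 K, end minus start is -0.6 kcal/mol.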